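Which bonds have to go in `CCC[C@@:9]12C(OC)=[CH:1][C@@H:10]([N:8]=[N:5]1)[N:6]=[N:2]2>>CCC[c:9]1c(OC)[cH:1][cH:10][n:8][n:5]1.[N:6]#[N:2]`? C9-N2 and N6-C10 break. Nothing new has to be joined: no pair of atoms bonded in the products stands unbonded in the reactant. C9 and C10 are the bridgeheads of the bicyclic reactant, linked by three bridges: N5 and N8, N2 and N6, and the carbon bearing the methoxy group together with C1. The propyl group stands on C9. With C9-N2 and N6-C10 gone, N2 and N6 leave as dinitrogen, `N#N`, and the remaining atoms make up the six-membered ring of `CCCc1nnccc1OC`.

As drawn, from left to right, this step is a retro-Diels-Alder loss of dinitrogen from the bicyclic adduct of an azine and an alkyne.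

What has to be known before any number can be trusted? First, where the structures come from: the saddle point and the minima on both sides were optimised at B3LYP-D3(BJ)/def2-SVP, and every other level here is a single point on those structures. Two questions stay open. How high does the saddle point stand above the reactant? And how much does that value depend on the level used?

Here the level is B3LYP-D3(BJ)/def2-SVP in the gas phase, energies are told in electronic energy and a barrier is measured from the reactant at its lowest located minimum, save where something else is named. Start with the level that found the structures: the climb to the saddle point comes out as a barrier of 1.0 kcal/mol in electronic energy above the reactant at its lowest located minimum at B3LYP-D3(BJ)/def2-SVP in the gas phase. Between the two ends of the step, the calculation has a reaction energy that comes to -61.9 kcal/mol in electronic energy between the separate, relaxed molecules of the two sides at B3LYP-D3(BJ)/def2-SVP in the gas phase.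

Does that barrier belong to this level alone? The sceptic puts the same structures to another level. A single point at the saddle point and the minima brings a barrier of 1.8 kcal/mol in electronic energy above the reactant at its lowest located minimum at M06-2X/6-31G(d)//B3LYP-D3(BJ)/def2-SVP in the gas phase. For the two ends of the step, the same single points yield a reaction energy that comes to -60.9 kcal/mol in electronic energy between the separate, relaxed molecules of the two sides at M06-2X/6-31G(d)//B3LYP-D3(BJ)/def2-SVP in the gas phase. How far apart do the two barrier values stand? With B3LYP-D3(BJ)/def2-SVP as the reference, M06-2X/6-31G(d)//B3LYP-D3(BJ)/def2-SVP moves the barrier, counted from the reactant at its lowest located minimum, by no more than 0.8 kcal/mol, in electronic energy in the gas phase: the two values count as about the same.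

A third level puts the question once again. Its single points give a barrier of 2.0 kcal/mol in electronic energy above the reactant at its lowest located minimum at PBE0-D3(BJ)/def2-TZVP//B3LYP-D3(BJ)/def2-SVP in the gas phase. Its figure for the whole step is a reaction energy that comes to -56.7 kcal/mol in electronic energy between the separate, relaxed molecules of the two sides at PBE0-D3(BJ)/def2-TZVP//B3LYP-D3(BJ)/def2-SVP in the gas phase. What remains to ask is the distance from the reference value. With B3LYP-D3(BJ)/def2-SVP as the reference, PBE0-D3(BJ)/def2-TZVP//B3LYP-D3(BJ)/def2-SVP moves the barrier, counted from the reactant at its lowest located minimum, by no more than 1.0 kcal/mol, in electronic energy in the gas phase: the two values count as about the same.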